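`COC(=O)[CH:4]=[N+:8]=[N-:2].CC[C:1](C)=[CH2:3]`

At the saddle point the reacting atoms C4, N8, N2, C3 and C1 form a ring of five, with the ester carbonyl group in the s-trans arrangement relative to the C4-N8 double bond. The ring is assembled from two molecules. One is `COC(=O)[CH:4]=[N+:8]=[N-:2]`, in which C4 bears the ester group and a hydrogen and is joined to N8, which in turn is joined to the terminal N2; as drawn, N8 has the positive formal charge and N2 the negative one. The other is the alkene `CC[C:1](C)=[CH2:3]`, whose C1 bears a methyl and an ethyl group while C3 is an unsubstituted methylene end. Two bonds form in this step: C4-C1 forms between the ester-bearing carbon and the substituted alkene carbon, and N2-C3 forms between the terminal nitrogen and the methylene end. Within the ring, C4-N8 drops to a single bond and C1-C3 drops to a single bond. The product `CC[C@@:1]1(C)[C@H:4](C(=O)OC)[N:8]=[N:2][CH2:3]1` is a five-membered heterocycle that keeps a double bond between its two nitrogen atoms and carries no formal charges; C1 has become a quaternary centre next to the ester-bearing C4.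

The structures tell which bonds change, and they leave the energies open. How high does the saddle point stand above the two separate molecules? How does that number differ when the same optimised structures are evaluated at other levels? For what comes next, the level is B3LYP-D3(BJ)/def2-SVP in the gas phase and the energies are given in electronic energy, unless something else is named; a barrier is counted from the separated molecules. At the geometry's own level, the cycloaddition has a barrier in electronic energy above the separated molecules at B3LYP-D3(BJ)/def2-SVP in the gas phase that comes to 16.7 kcal/mol. A single point with the other basis set yields a barrier in electronic energy above the separated molecules at B3LYP-D3(BJ)/6-31G(d)//B3LYP-D3(BJ)/def2-SVP in the gas phase that comes to 14.9 kcal/mol. Next in the series of levels stands a barrier in electronic energy above the separated molecules at PBE0-D3(BJ)/def2-SVP//B3LYP-D3(BJ)/def2-SVP in the gas phase that comes to 16.4 kcal/mol. Then comes a barrier in electronic energy above the separated molecules at M06-2X/6-311+G(d,p)//B3LYP-D3(BJ)/def2-SVP in the gas phase that comes to 20.6 kcal/mol. The series closes with a barrier in electronic energy above the separated molecules at ωB97M-V/def2-TZVP//B3LYP-D3(BJ)/def2-SVP in the gas phase that comes to 21.7 kcal/mol.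

The reaction energy is a separate question: where does the ring product lie relative to the two reactants? The geometry's own level assigns the step a -24.6 kcal/mol reaction energy in electronic energy between the separate, relaxed molecules of the two sides at B3LYP-D3(BJ)/def2-SVP in the gas phase. The other basis set brings a -28.0 kcal/mol reaction energy in electronic energy between the separate, relaxed molecules of the two sides at B3LYP-D3(BJ)/6-31G(d)//B3LYP-D3(BJ)/def2-SVP in the gas phase. The three remaining levels, in the order used above, yield a -32.5 kcal/mol reaction energy in electronic energy between the separate, relaxed molecules of the two sides at PBE0-D3(BJ)/def2-SVP//B3LYP-D3(BJ)/def2-SVP in the gas phase, a -30.3 kcal/mol reaction energy in electronic energy between the separate, relaxed molecules of the two sides at M06-2X/6-311+G(d,p)//B3LYP-D3(BJ)/def2-SVP in the gas phase and a -30.5 kcal/mol reaction energy in electronic energy between the separate, relaxed molecules of the two sides at ωB97M-V/def2-TZVP//B3LYP-D3(BJ)/def2-SVP in the gas phase.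

The shifts of the barrier against the geometry's own level come in the same order. In electronic energy in the gas phase, the change from B3LYP-D3(BJ)/def2-SVP to B3LYP-D3(BJ)/6-31G(d)//B3LYP-D3(BJ)/def2-SVP lowers the barrier, counted from the separated molecules, by 1.7 kcal/mol. In electronic energy in the gas phase, the change from B3LYP-D3(BJ)/def2-SVP to PBE0-D3(BJ)/def2-SVP//B3LYP-D3(BJ)/def2-SVP moves the barrier, counted from the separated molecules, by 0.2 kcal/mol, which counts as about the same. In electronic energy in the gas phase, the change from B3LYP-D3(BJ)/def2-SVP to M06-2X/6-311+G(d,p)//B3LYP-D3(BJ)/def2-SVP raises the barrier, counted from the separated molecules, by 3.9 kcal/mol. In electronic energy in the gas phase, the change from B3LYP-D3(BJ)/def2-SVP to ωB97M-V/def2-TZVP//B3LYP-D3(BJ)/def2-SVP raises the barrier, counted from the separated molecules, by 5.1 kcal/mol.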